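In `CC(C)C[S@@H+:3][Si-:8](C)C>>CC(C)C[S:3][SiH:8](C)C`, the new bond Si8-H3 forms and S3-H3 breaks. As drawn, from left to right, this step is a shift of a hydrogen from sulfur to silicon in the Lewis adduct of a silylene with a single thiol molecule, the second half of the insertion into the S-H bond, computed in the gas phase. On the left stands one molecule, neutral overall, with two formal charges: S3 carries the positive charge and Si8 the negative charge, and these two atoms are bonded to each other. S3 has three substituents: the isobutyl group, attached through its methylene carbon, H3 and Si8. The drawing marks S3 as a stereocentre. Si8 has three bonds, to S3 and to two methyl groups. On the right stands one neutral silyl sulfide with no formal charges. Its S3 has two bonds, one to the methylene carbon of the isobutyl group and one to Si8, and carries no stereo mark. Its Si8 has four bonds, to S3, to the former H3 and to the two methyl groups. Each reaction energy is taken between the reactant and the product, each at its lowest located minimum; both levels are run on one set of geometries, from B3LYP-D3(BJ)/def2-SVP; electronic energies in the gas phase are used throughout. From B3LYP-D3(BJ)/def2-SVP to ωB97M-V/def2-TZVP this step's reaction energy goes from -52.3 kcal/mol to -54.3 kcal/mol; the shift is -2.0 kcal/mol. Over 141 counted steps of this class, the median shift is -1.7 kcal/mol, with eight of ten between -2.5 kcal/mol and -0.9 kcal/mol; not among those counted, this step lies inside that span. For a further step in this class, the estimate of the reaction energy at ωB97M-V/def2-TZVP is the value at B3LYP-D3(BJ)/def2-SVP less 1.7 kcal/mol, give or take 0.8 kcal/mol (how far that span reaches from its median); that margin is on the change of level alone. This step by the rule: -52.3 kcal/mol less 1.7 kcal/mol comes to -54.0 kcal/mol, against -54.3 kcal/mol at ωB97M-V/def2-TZVP; the two values lie 0.3 kcal/mol apart, inside the margin; taken over unchanged, the value at B3LYP-D3(BJ)/def2-SVP would lie 2.0 kcal/mol from the one at ωB97M-V/def2-TZVP.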